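How high is the barrier when this diene meets this aldehyde, `CCC[C:2]([CH:9]=[CH2:6])=[CH2:7].FC(F)[CH:3]=[O:8]>>CCC[C:2]1=[CH:9][CH2:6][O:8][C@@H:3](C(F)F)[CH2:7]1`, and what does the transition state look like?

Seeing the structures, the forecaster thought of a concerted cycloaddition with the carbonyl group of the aldehyde as the two-atom partner and the two ends of the diene closing a ring that contains oxygen. Let me set out what is drawn, and then we can follow that thought step by step. The step drawn here, read from left to right, is a hetero-Diels-Alder reaction of a diene with a heterodienophile. Partner A is `[CH2:6]=[CH:9][C:2](=[CH2:7])CCC`, which bears C2, C6, C7 and C9, and partner B is `[O:8]=[CH:3]C(F)F`, which bears C3 and O8.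

Start with the product. Its six-membered ring runs through C2, C9, C6, O8, C3 and C7. Two bonds form, C7-C3 and C6-O8. C3 is the carbonyl carbon and carries the difluoromethyl group, while C2 carries the propyl group and C7 is the methylene end attached to C2. C2-C9 rises to a double bond, C7-C2 and C9-C6 each drop to a single bond, and C3-O8 drops to a single bond.

Now back to the reasoning from those structures. The forecaster reasoned that the alkyl group on C2 raised the electron density at C7. It reasoned that the difluoromethyl group pulled electron density from C3. C7 should then be the best nucleophilic end and C3 the best electrophilic end. The forecaster expected the C7-C3 distance at the transition state to be the shorter of the two, since that bond would join those two atoms. It expected C6-O8 to be longer because the oxygen lone pair would interact weakly with C6 and the oxygen would have a small coefficient in the accepting orbital. The forecaster argued that joining two molecules would carry a large entropic price. It expected activation of the aldehyde by the fluorines and of the diene by the alkyl group, yet it still expected the free-energy barrier from the separated molecules to stand above the electronic barrier. The forecaster judged the geometry to lie between reactants and product and called the transition state central.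

With that reasoning laid out, we can turn to the calculation. Unless the sentence names something else, read every energy as free energy (low modes after Grimme, 1 atm) at ωB97M-V/def2-TZVP on geometries from B3LYP-D3(BJ)/def2-SVP in the gas phase and every barrier as measured from the separated molecules. The path has a single stage, and its saddle point is an exo transition state in which the reacting atoms form a ring of six atoms.

So how high does that saddle point stand? With the saddle point and the minima on both sides kept as optimised at B3LYP-D3(BJ)/def2-SVP, the barrier in free energy (low modes after Grimme, 1 atm) above the separated molecules in the gas phase comes to 26.1 kcal/mol at B3LYP-D3(BJ)/def2-SVP, 33.5 kcal/mol at B3LYP/6-31G(d), 25.5 kcal/mol at B3LYP-D3(BJ)/6-31G(d), 33.2 kcal/mol at M06-2X/def2-TZVP and 33.6 kcal/mol at ωB97M-V/def2-TZVP. The blind forecast of 27.5 kcal/mol for the barrier in free energy (low modes after Grimme, 1 atm) above the separated molecules at ωB97M-V/def2-TZVP//B3LYP-D3(BJ)/def2-SVP in the gas phase turned out 6.1 kcal/mol too low. For the step as a whole, the calculation gives a reaction energy of -13.9 kcal/mol between the separate, relaxed molecules of the two sides, in free energy (low modes after Grimme, 1 atm) at ωB97M-V/def2-TZVP//B3LYP-D3(BJ)/def2-SVP in the gas phase.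

Let us look at the geometry next, one new bond at a time. For the carbon-carbon bond the optimised structures have C7-C3 at 1.54 Å at the product end of the path and C7-C3 at 2.04 Å at the transition state. The forecast of 2.05 Å for C7-C3 turned out 0.01 Å too long, which counts as a hit. The oxygen side comes next, with C6-O8 at 1.43 Å at the product end of the path and C6-O8 at 2.14 Å at the transition state. The forecast of 2.38 Å for C6-O8 turned out 0.24 Å too long.

You will also want the frontier orbitals of the two free molecules. Partner A has the HOMO of partner A at -6.4 eV at B3LYP-D3(BJ)/def2-SVP and the LUMO of partner A at -0.9 eV at B3LYP-D3(BJ)/def2-SVP. Partner B has the HOMO of partner B at -7.8 eV at B3LYP-D3(BJ)/def2-SVP and the LUMO of partner B at -1.9 eV at B3LYP-D3(BJ)/def2-SVP. Setting the two pairs against each other, the gap from the HOMO of partner B to the LUMO of partner A at B3LYP-D3(BJ)/def2-SVP, 7.0 eV, is larger than the gap from the HOMO of partner A to the LUMO of partner B at B3LYP-D3(BJ)/def2-SVP, 4.5 eV.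

Now for the electrons at the saddle point, and one convention to keep in mind from here on: the charges are IAO charges and the bond orders are of Wiberg's kind, in the IAO basis, at B3LYP-D3(BJ)/def2-SVP. Partner A has given up 0.27 e of charge at the transition state, and partner B has taken up 0.27 e of charge at the transition state. The charge on the aldehyde oxygen runs from -0.34 e on O8 at the reactant end of the path to -0.45 e on O8 at the transition state. At the diene end that meets this oxygen, the charge runs from -0.26 e on C6 at the reactant end of the path to -0.13 e on C6 at the transition state.

That leaves the last part of your question, the look of the transition state. The two new bonds show a C7-C3 bond order of 0.47 and a C6-O8 bond order of 0.29. Within the diene, the optimised structure has a C7-C2 bond order of 1.39, a C9-C6 bond order of 1.54 and a C2-C9 bond order of 1.35. The carbonyl bond of the aldehyde shows a C3-O8 bond order of 1.47. Expressed as progress, C7-C3 stands at 47% of its change in bond order, and C6-O8 stands at 30% of its change in bond order. On average the two forming bonds stand at 38% of their change in bond order, with a synchronicity of 0.79 at the transition state. The blind forecast that the transition state would be central does not hold: this is an early transition state.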